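Bonds to make and break in `Fc1cc(F)cc([C:2]#[N+:8][N-:1][CH:6]=[CH2:3])c1>>Fc1cc(F)cc([C:2]2=[N:8][N:1]=[CH:6][CH2:3]2)c1`: C2-C3 is the one bond to make, and none breaks outright as drawn. As drawn, from left to right, this step is a 1,5-electrocyclisation of an N-vinyl nitrile imine. Note to self: the labels do not run in numerical order along the chain, which reads C2, N8, N1, C6, C3, so keep that sequence in front of me. The reactant is an open chain of five atoms with an aryl ring at one end. C2 carries that ring, a phenyl with two fluorines, both meta to C2. A triple bond links C2 to N8, which has a formal plus charge. N8 is joined to N1, which has a formal minus charge, so the molecule as a whole is neutral. N1 holds the vinyl group: C6 with one hydrogen, double-bonded to C3, a methylene end with two hydrogens. Neither nitrogen bears a hydrogen or any substituent outside the chain. The two ends of the chain are C2 and C3, and C2-C3 closes the chain on itself. Around that new bond, the drawn bonds shift: C2-N8 drops from triple to double, N1-C6 rises to a double bond, and C6-C3 drops to a single bond. The aryl ring and its two fluorines are bystanders as drawn: none of their bonds changes. What is new in the product is a five-membered ring with no formal charges, in which C3, still with its two hydrogens, now stands between C2 and C6, and C2 bears the aryl ring. Gas phase, electronic energies, barriers from the reactant at its lowest located minimum; the geometries come from B3LYP-D3(BJ)/def2-SVP. -1.9 kcal/mol: by so much this step's barrier moves from B3LYP/def2-SVP, 19.8 kcal/mol, to B3LYP-D3(BJ)/def2-SVP, 17.9 kcal/mol. The 99 steps of its class computed alike show -1.5 kcal/mol in the median for that change, eight of ten between -2.0 kcal/mol and -0.7 kcal/mol: this step lies inside that span. What to allow for on a next step of this class computed alike: 0.8 kcal/mol around the barrier at B3LYP/def2-SVP with the class's median added, as in eight of ten or more of these steps. This step's own sum, 18.3 kcal/mol, misses its barrier at B3LYP-D3(BJ)/def2-SVP by 0.4 kcal/mol: within the allowance; with nothing added the two barriers lie 1.9 kcal/mol apart; this step is itself among the 99 steps counted.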